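`C[Si](C)(C)[C@H:8]1[CH:7]=[CH:3][O:2]1>>C[Si](C)(C)/[CH:8]=[CH:7]/[CH:3]=[O:2]`

`Br[C@H:8]1[CH:7]=[CH:3][O:2]1>>Br/[CH:8]=[CH:7]/[CH:3]=[O:2]`

One class holds both reactions shown: taken from left to right as drawn, either one is a four-electron ring opening of a 2H-oxete.

The trimethylsilyl member and the bromo member share one core on the left-hand side: a four-membered ring of one oxygen and three carbons, with one carbon-carbon double bond. The right-hand side of each is an open chain with an aldehyde group at one end and no ring. In the ring, O2 is bonded to C3 and C8, and the double bond lies between C3 and C7. O2-C8 breaks, and the ring opens. C3-C7 drops to a single bond. C7-C8 rises to a double bond, and O2-C3 rises to a double bond. The one group that is changed stands on C8: a trimethylsilyl group in the trimethylsilyl member, a bromine atom in the bromo member. On the left-hand side, that group sits on the ring carbon bonded to O2. On the right-hand side, it sits on the chain end, again directly on an atom whose bonds change.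

The structures of reactants and products were optimised once, in the gas phase, and both media use them; the reaction energies compared are electronic ones, from the single level B3LYP-D3(BJ)/def2-SVP; both reaction energies are defined alike: the difference between the reactant and the product, each at its lowest located minimum, with the left-hand side subtracted; reaction energies are ranked with their signs, the more negative being the lower, and not ranked at 1.0 kcal/mol or less apart.

In the gas phase the reaction energy of the trimethylsilyl member is -30.5 kcal/mol and that of the bromo member -29.7 kcal/mol, 0.8 kcal/mol from each other: no lower member is named.

In a conductor-like polarizable continuum model of acetonitrile, -31.9 kcal/mol is computed as the reaction energy of the trimethylsilyl member, -30.5 kcal/mol as that of the bromo member; the trimethylsilyl member's reaction energy is the lower of the two, by 1.4 kcal/mol.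

The difference, the bromo member's reaction energy less the trimethylsilyl member's, is itself a reaction energy: that of a formal exchange, the bromo member's reaction run forwards and the trimethylsilyl member's run backwards.

As the medium changes, the trimethylsilyl member's reaction energy shifts by -1.4 kcal/mol, the bromo member's by -0.8 kcal/mol; the difference between the two changes by 0.6 kcal/mol, from +0.8 kcal/mol to +1.4 kcal/mol.

For 368 counted pairs from 264 reactions of the class, 0.6 kcal/mol is the median size of a difference's change, 1.0 kcal/mol that of a reaction energy's shift; in eight pairs out of ten the change is 1.1 kcal/mol or less; a lower member is named in the gas phase in 303 pairs; in the conductor-like model of acetonitrile that member stays lower in 289, gives way in none, and the call is too close in 14; the pairs counted for the class include this pair.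

Looking ahead to the next pair of this class, estimate the difference in the conductor-like model of acetonitrile by the one in the gas phase; eight times out of ten the two lie within 1.1 kcal/mol; in 289 of the 303 ranked pairs the lower member stays the same; for a single reaction energy the median shift is 1.0 kcal/mol: above a difference's 0.6 kcal/mol, yet under twice that; what is measured is the change of medium, not the error of the continuum model.

For this pair the rule is off by 0.6 kcal/mol, a miss within the 1.1 kcal/mol that covers eight pairs in ten; the call is too close in the gas phase; in the conductor-like model of acetonitrile the lower reaction energy belongs to the trimethylsilyl member.

How often such an estimate holds was counted on some computed cases of the class; for further cases it may hold less often.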